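Notes to self on the two ways these molecules can join.

Both paths start from the same pair, `C/[N+:3]([CH2-:9])=[CH:4]\[c:5]1ccc([N+](=O)[O-])cc1` and `C[C:1]#[CH:8]`, and both end in a ring of five atoms. Look at the molecule with the nitro group. N3 carries a methyl group and the formal plus charge, C9 is a methylene end with the formal minus charge, and C4 bears one hydrogen and the nitrophenyl ring through C5. C4 and C9 are both joined to N3, so the three atoms C4, N3 and C9 form one unit that can span the two ends of a triple bond. In the other molecule that triple bond runs between C1, which bears a methyl group, and C8, which bears a hydrogen.

Every atom of both molecules stays in the product. Two bonds form on either path, the N3-C4 double bond becomes a single bond, and the triple bond becomes the ring's double bond. The nitrophenyl ring stays on C4, and the methyl group stays on N3. The formal charges on N3 and C9 are gone in both products. The fork is only in the pairing of the ends.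

One path, `C/[N+:3]([CH2-:9])=[CH:4]\[c:5]1ccc([N+](=O)[O-])cc1.C[C:1]#[CH:8]>>C[N:3]1[CH2:9][CH:8]=[C:1](C)[C@H:4]1[c:5]1ccc([N+](=O)[O-])cc1`, goes by the name substituted carbon at substituted carbon: C4-C1 forms and C9-C8 forms. Walking round its product, `C[C:1]1=[CH:8][CH2:9][N:3](C)[C@@H:4]1[c:5]1ccc([N+](=O)[O-])cc1`, I meet N3, C9, C8, C1, C4 and then N3 again. The rival, `C/[N+:3]([CH2-:9])=[CH:4]\c1ccc([N+](=O)[O-])cc1.C[C:1]#[CH:8]>>C[N:3]1[CH2:9][C:1](C)=[CH:8][C@H:4]1c1ccc([N+](=O)[O-])cc1`, goes by the name substituted carbon at unsubstituted carbon: C4-C8 forms and C9-C1 forms. Its product, `C[C:1]1=[CH:8][C@@H:4](c2ccc([N+](=O)[O-])cc2)[N:3](C)[CH2:9]1`, has the ring order N3, C9, C1, C8, C4. The ring methyl group stands on the atom next to C4 in one product and on the atom next to C9 in the other.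

Open questions for each path: how long are the two new bonds at the transition state, how far has each one come, and how high is the barrier? After that, how far apart do the two barriers lie, and what sets the two transition states apart?

A convention for the progress figures: by bond order is meant the Wiberg bond order in the IAO basis, at B3LYP-D3(BJ)/def2-SVP.

Take substituted carbon at substituted carbon. The optimised structure has C4-C1 at 2.59 Å and C9-C8 at 2.29 Å at the transition state of the substituted carbon at substituted carbon path. In terms of progress, C4-C1 stands at 17% of its change in bond order, and C9-C8 stands at 27% of its change in bond order.

Now the rival, with the same questions. The computed geometry has C4-C8 at 2.44 Å and C9-C1 at 2.36 Å at the transition state of the substituted carbon at unsubstituted carbon path. In terms of progress, C4-C8 stands at 21% of its change in bond order, and C9-C1 stands at 25% of its change in bond order.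

Energies next. For all of these notes, the level is ωB97M-V/def2-TZVP//B3LYP-D3(BJ)/def2-SVP in the gas phase, the energies are given in electronic energy and a barrier is counted from the separated molecules, unless something else is named.

How high does each path go? In the calculation, the barrier in electronic energy above the separated molecules at ωB97M-V/def2-TZVP//B3LYP-D3(BJ)/def2-SVP in the gas phase on the substituted carbon at substituted carbon path, 2.0 kcal/mol, and that on the substituted carbon at unsubstituted carbon path, 2.7 kcal/mol, are about the same.

How wide is the gap between them? The barrier in electronic energy above the separated molecules at ωB97M-V/def2-TZVP//B3LYP-D3(BJ)/def2-SVP in the gas phase of the substituted carbon at unsubstituted carbon path and that of the substituted carbon at substituted carbon path lie 0.7 kcal/mol apart, which counts as about the same.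

For the verdict, the substituted carbon at substituted carbon path and the substituted carbon at unsubstituted carbon path lie too close to name a winner.

What sets the two transition states apart? Start with the place on the path: the transition state is early in both paths.

Then the two forming bonds within each structure. For the pairing of C4 with C1, C4-C1 at the transition state of the substituted carbon at substituted carbon path, 2.59 Å, is longer than C9-C8, 2.29 Å. For the pairing of C4 with C8, C4-C8 at the transition state of the substituted carbon at unsubstituted carbon path, 2.44 Å, is longer than C9-C1, 2.36 Å.

What about progress in that second pairing? Here, C9-C1 and C4-C8 are about equally far along at the transition state of the substituted carbon at unsubstituted carbon path.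

And the products? They differ in where the methyl group stands on the ring, and in the calculation the reaction energy in electronic energy between the separate, relaxed molecules of the two sides at ωB97M-V/def2-TZVP//B3LYP-D3(BJ)/def2-SVP in the gas phase on the substituted carbon at substituted carbon path, -86.5 kcal/mol, and that on the substituted carbon at unsubstituted carbon path, -85.9 kcal/mol, are about the same.

Last item for these notes: the two barriers at the level of the geometries. The barrier in electronic energy above the separated molecules at B3LYP-D3(BJ)/def2-SVP in the gas phase on the substituted carbon at substituted carbon path, -0.4 kcal/mol, is lower than that on the substituted carbon at unsubstituted carbon path, 1.4 kcal/mol.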